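`C[C@@:6]12CC[C@@H:4]([N:2]=[N:8]1)[N:1]=[N:5]2`

How far along its path does the saddle point of this step lie, and does the step go with the others of its class?

Two bonds have to break, C6-N5 and N1-C4, and no new pair of atoms has to become bonded, as the reaction shows: `C[C@@:6]12CC[C@@H:4]([N:2]=[N:8]1)[N:1]=[N:5]2>>C[C:6]1=[N:8][N:2]=[CH:4]CC1.[N:1]#[N:5]`.

As drawn, from left to right, this step is a retro-Diels-Alder loss of dinitrogen from the bicyclic adduct of an azine and an alkene.

Take the reactant atom by atom: `C[C@:6]12CC[C@H:4]([N:1]=[N:5]1)[N:2]=[N:8]2`. It is a bicyclic molecule with C6 and C4 as its two bridgeheads, and three bridges run between them. One bridge is N5 and N1, joined by a double bond. A second bridge is N8 and N2, also joined by a double bond. The third bridge is a pair of methylene groups, and neither of these carbons takes part in any bond change as drawn.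

Now look at what the two bridgehead carbons bear. C6 has a methyl group, a methylene group, N5 and N8. C4 has a hydrogen, a methylene group, N1 and N2. The two breaking bonds therefore lie at different carbons: C6-N5 at the carbon with the methyl group, N1-C4 at the carbon with the hydrogen. Each of these carbons keeps one nitrogen, C6 keeping N8 and C4 keeping N2.

Cutting C6-N5 and N1-C4 removes the whole N5 and N1 bridge, and it leaves as a separate molecule, dinitrogen: `[N:1]#[N:5]`. Within it, N5-N1 rises to a triple bond. What stays behind is `C[C:6]1=[N:8][N:2]=[CH:4]CC1`, a single ring of six atoms: C6, N8, N2, C4 and the two methylene carbons. In that ring C6-N8 rises to a double bond and C4-N2 rises to a double bond, while N2-N8 drops to a single bond. The methyl group stays on C6 and the hydrogen stays on C4, and each of these carbons is now doubly bonded to a nitrogen.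

So how far have C6-N5 and N1-C4 come at the saddle point, and where does that stand among steps of the same kind?

At B3LYP-D3(BJ)/def2-SVP in the gas phase: electronic energies, counted from the minimum at the reactant end of the path; a bond's progress is the share made of its change in Wiberg bond order between the path's two ends.

The step has a barrier of 9.8 kcal/mol and a reaction energy of -35.0 kcal/mol.

The saddle point in numbers: C6-N5 1.83 Å (bond order 0.54) and N1-C4 1.80 Å (bond order 0.58).

On the mean the two breaking bonds have come 42% of their way at the saddle point; the 376 steps of its class computed alike show a median of 39%, eight of ten between 36% and 42%: this step lies at the upper edge of that span, within a point of its end.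

Halved at the median of their reaction energies, -35.3 kcal/mol, these steps show a median of 38% at the saddle points of the more downhill half and of 39% in the other half: within a point of each other: in this class the two halves do not part; this step is of the less downhill half.

Three classes computed alike, in the order of their median reaction energies, each with that median and with the median of how far the bonds have come at its saddle points: this step's own class, 376 steps: -35.3 kcal/mol, 39%; 179 steps of the kind a [4+2] cycloaddition of an alpha-oxoketene with a carbonyl compound to a 1,3-dioxin-4-one: -23.6 kcal/mol, 23%; 38 steps of the kind a [2,3] rearrangement of an allyl sulfinate to an allyl sulfone: +3.2 kcal/mol, 46%.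

In this step's class the bonds have come within 3 points of the class's median in eight of ten or more of the steps: so much to allow for on a next step of the class. At the more reliable ωB97M-V/def2-TZVP the median reaction energy for the [2,3] rearrangement of an allyl sulfinate to an allyl sulfone would be about -11 kcal/mol in place of +3.2 kcal/mol, so over half of the steps counted for it are downhill, not uphill.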